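`[CH2:7]=[C:3]=[O:6].CN(O)[CH:1]=[CH2:9]`

Start with the ring, and trace it with your finger: C1, H7, C7, C3, O6, C9 and back to C1. At the saddle point the reacting atoms form a ring of six atoms, and every bond that changes lies on it. The whole step is `[CH2:7]=[C:3]=[O:6].CN(O)[CH:1]=[CH2:9]>>CN(O)[CH2:1][CH2:9][O:6][C:3]#[CH:7]`.

Who brings what? The ketene `[CH2:7]=[C:3]=[O:6]` brings four of the ring atoms, namely H7, C7, C3 and O6. The other molecule, `CN(O)[CH:1]=[CH2:9]`, brings its vinyl carbons C1 and C9; C1 is the one that carries the nitrogen.

Now read the changes off the drawn structures. Two bonds form, C1-H7 and C9-O6. One bond breaks, C7-H7. What happens to the rest of the ring? C7-C3 rises to a triple bond. C3-O6 drops to a single bond. C1-C9 drops to a single bond. You end with `[CH:7]#[C:3][O:6][CH2:9][CH2:1]N(C)O`, an ethynyl ether whose oxygen sits on C9, while H7 has moved from one molecule to the other.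

Where do the structures come from? The saddle point and the minima on both sides of it were optimised at B3LYP-D3(BJ)/def2-SVP in the gas phase. Each other level you will hear today is a single point on those same structures.

Here are the questions you carry into the numbers. How high is the barrier at the level that found the structures? What does each of the other three levels make of it? Which way does each one shift it, and by how much?

One convention before any energy: energies are given in electronic energy at B3LYP-D3(BJ)/def2-SVP in the gas phase, unless something else is named, and a barrier is counted from the separated molecules.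

Now the barriers, for you to write down: keeping the structures of the saddle point and of the minima on both sides as B3LYP-D3(BJ)/def2-SVP gave them, the barrier in electronic energy above the separated molecules in the gas phase is 51.5 kcal/mol at B3LYP-D3(BJ)/def2-SVP, 57.0 kcal/mol at B3LYP/def2-SVP, 56.2 kcal/mol at M06-2X/def2-TZVP and 56.7 kcal/mol at ωB97M-V/def2-TZVP.

Now the shifts, each against the level of the structures, in the same order of levels. You begin here: going from B3LYP-D3(BJ)/def2-SVP to B3LYP/def2-SVP//B3LYP-D3(BJ)/def2-SVP, in electronic energy in the gas phase, raises the barrier, counted from the separated molecules, by 5.5 kcal/mol. Next in line, going from B3LYP-D3(BJ)/def2-SVP to M06-2X/def2-TZVP//B3LYP-D3(BJ)/def2-SVP, in electronic energy in the gas phase, raises the barrier, counted from the separated molecules, by 4.7 kcal/mol. And for the remaining level, going from B3LYP-D3(BJ)/def2-SVP to ωB97M-V/def2-TZVP//B3LYP-D3(BJ)/def2-SVP, in electronic energy in the gas phase, raises the barrier, counted from the separated molecules, by 5.2 kcal/mol.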